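`N[C:6](C[C:1](O)(O)[C:4](=O)O)=[O:5]`

A: Start with what the drawing shows. C1 carries two hydroxyl groups and the carboxylic acid group, whose carbon is C4. A methylene group links C1 to C6, the amide carbon, which bears the amino group and the doubly bonded oxygen O5.

B: And the step as drawn?

A: It is written `N[C:6](C[C:1](O)(O)[C:4](=O)O)=[O:5]>>N[C@@:6]1([O:5][C:4](=O)O)C[C:1]1(O)O`.

B: Which bonds have to change?

A: C1-C6 forms and C4-O5 forms, while C1-C4 breaks. C6-O5 drops to a single bond. So two bonds form and one breaks, and the drawn product holds a three-membered ring of C1, the methylene carbon and C6.

B: What happens to each centre in the drawing?

A: C4 keeps its doubly bonded oxygen and its hydroxyl group, and its partner changes from C1 to O5. C1 swaps C4 for C6 and keeps both hydroxyl groups and the methylene carbon. C6 goes from three neighbours to four: the amino nitrogen, the methylene carbon, O5 and now C1.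

B: What would one expect from that, with only the structures in hand?

A: The forecaster reasoned that the product would give up the amide stabilization and pay for a new three-membered ring. It concluded that the step should be strongly uphill. From that it expected a late transition state.

B: And the sequence of events?

A: The forecaster pictured O5 engaging C4 at the outset. It reasoned that C1-C4 would loosen as C4-O5 tightened. It expected C1 to swing onto C6 only once C1 was largely freed from C4.

B: So two events?

A: The forecaster concluded that C1-C4 would change before C1-C6. It judged that the path would run in two stages: acyl transfer to oxygen, then ring closure.

B: And a figure for the barrier?

A: The forecaster judged it from the lost amide stabilization, the new ring and the poor nucleophile and leaving group involved.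

B: Then to the calculation. What do its numbers refer to?

A: What follows is electronic energy at B3LYP-D3(BJ)/def2-SVP in the gas phase wherever nothing else is named, with each barrier counted from the minimum at the reactant end of the path. Bond orders are Wiberg bond orders in the IAO basis and charges are IAO charges.

B: The atoms to watch are C1, C4, O5 and C6. Where do they stand at the opening of the stretch?

A: Along the computed path, at 3% of the stretch of the path in which the bonds change the electronic energy at B3LYP-D3(BJ)/def2-SVP in the gas phase is 29.3 kcal/mol above the minimum at the reactant end of the path, with C1-C6 at 2.23 Å (bond order 0.02), C4-O5 at 2.08 Å (0.11), C1-C4 at 1.63 Å (0.85).

B: Where does the top of the climb lie?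

A: The transition state comes at 54% of the stretch of the path in which the bonds change. On its position, the blind forecast that the transition state would be late holds: judged by how far the bond changes have come, the transition state is late.

B: How high is that top?

A: The climb to it comes out as an 80.7 kcal/mol barrier in electronic energy above the minimum at the reactant end of the path at B3LYP-D3(BJ)/def2-SVP in the gas phase. Beside it stands an 82.1 kcal/mol barrier in electronic energy above the minimum at the reactant end of the path at ωB97M-V/def2-TZVP//B3LYP-D3(BJ)/def2-SVP in the gas phase. The blind forecast of 55.0 kcal/mol for the barrier in electronic energy above the minimum at the reactant end of the path at B3LYP-D3(BJ)/def2-SVP in the gas phase was 25.7 kcal/mol too low.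

B: Do the bonds change together or one after the other?

A: Along the path C4-O5 changes before C1-C6.

B: Where does each of those two reach the midpoint of its change?

A: C4-O5 reaches half of its change at 35% of the stretch of the path in which the bonds change, and C1-C6 reaches half of its change at 62% of that stretch.

B: And the pair that includes the bond that breaks?

A: The blind forecast that C1-C4 would change before C1-C6 along the path stays open: the calculation does not settle it.

B: What of the overall shape of the path?

A: For that shape, the forecast that the path would run in two stages does not hold: the path runs in one stage.

B: Past the top, what is there to look at?

A: The same three bonds, at the far edge of the stretch in which they change. At 99% of the stretch of the path in which the bonds change the electronic energy at B3LYP-D3(BJ)/def2-SVP in the gas phase is 59.4 kcal/mol above the minimum at the reactant end of the path, with C1-C6 at 1.57 Å (bond order 0.84), C4-O5 at 1.37 Å (0.98), C1-C4 at 2.56 Å (0.01). At 99% of that stretch the path is not yet at its end: the energy there lies 25.3 kcal/mol above the minimum at the product end of the path. The step as a whole has a reaction energy of 34.1 kcal/mol in electronic energy between the minima at the two ends of the path at B3LYP-D3(BJ)/def2-SVP in the gas phase.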